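What is attached at the reacting atoms in this step, and which bonds are new on the product side?

Start on the left with `[CH2:5]=[N+:8]=[N-:7]`: diazomethane, a chain of C5, N8 and N7, where C5 bears two hydrogens, N8 a formal positive charge and N7 a formal negative charge. Its partner is `c1cncc(C[C:4]#[CH:6])c1`, an alkyne with a triple bond between C4 and C6. C6 bears one hydrogen, and C4 bears a methylene group that links it to a pyridine ring, at the ring carbon separated from the ring nitrogen by one other carbon. On the right stands `c1cncc(C[C:4]2=[CH:6][CH2:5][N:8]=[N:7]2)c1`.

The step drawn here, read from left to right, is a 1,3-dipolar cycloaddition of a diazo compound to an alkyne.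

Two bonds are new in the product: C5-C6 and N7-C4. They close a five-membered ring of C4, C6, C5, N8 and N7. No bond is gone outright as drawn. C5-N8 drops to a single bond, and C6-C4 is drawn double in the product. C5 is now a ring methylene between C6 and N8. C4, joined to N7 and to C6, carries the methylene link to the pyridine ring as the one substituent on the new ring. The product shows no formal charge on N8 or N7.

The energies are electronic, in the gas phase; by reaction energy is meant the difference between the separate, relaxed molecules of the two sides; both levels are run on one set of geometries, from B3LYP-D3(BJ)/def2-SVP.

At B3LYP-D3(BJ)/def2-SVP this step's reaction energy is -56.6 kcal/mol; at B3LYP-D3(BJ)/def2-TZVP it is -51.5 kcal/mol; that is a shift of +5.1 kcal/mol.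

Within the class, over 479 counted steps, the same change of level shifts the reaction energy by +5.4 kcal/mol in the median, by +4.5 kcal/mol to +7.5 kcal/mol in eight of ten; this step, one of those counted, lies inside that span.

Given a further step of the class, add 5.4 kcal/mol to the value at B3LYP-D3(BJ)/def2-SVP, and the result estimates that step's reaction energy at B3LYP-D3(BJ)/def2-TZVP, allowing 2.1 kcal/mol (how far that span reaches from its median); the margin is on the shift between the two levels alone, not on how accurate either level is.

Applied to this step, the rule turns -56.6 kcal/mol into -51.2 kcal/mol (plus 5.4 kcal/mol); at B3LYP-D3(BJ)/def2-TZVP the calculation gives -51.5 kcal/mol, a gap of 0.3 kcal/mol, inside the margin.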